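"If the ethoxy group on this cyclohexene is swapped for a cyanomethyl group, how far does the barrier for adding the azide move?" Read the drawing with me. The ethoxy member is `C[N:7]=[N+:6]=[N-:5].CCO[C:9]1=[CH:8]CCCC1>>CCO[C@@:9]12CCCC[C@@H:8]1[N:5]=[N:6][N:7]2C`, and the cyanomethyl member has `N#CC[C:9]1=[CH:8]CCCC1` in place of `CCO[C:9]1=[CH:8]CCCC1`. The azide is `C[N:7]=[N+:6]=[N-:5]` in both, and N7 carries its methyl group. Two bonds form, N7-C9 and N5-C8, and N5, N6, N7, C8 and C9 make up a ring of five atoms in the product. The group that varies stands on C9, an atom that gains a bond. In the ethoxy member an oxygen sits directly on C9. In the cyanomethyl member a methylene carbon stands between C9 and the cyano group. C8, at the other end of the double bond, carries a hydrogen in both.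

The forecaster reasoned that the oxygen on C9 would raise the filled orbital of the alkene and would stabilise positive character building on that carbon. The forecaster thought that the saturated carbon of the cyanomethyl group would insulate the cyano group from the double bond and would leave that alkene close to unactivated. The forecaster concluded that the ethoxy member should have the lower barrier, and it guessed a definite size for the gap.

The setting, unless another is named: electronic energy, ωB97M-V/def2-TZVP//B3LYP-D3(BJ)/def2-SVP, the gas phase, with a barrier measured from the separated molecules. On the direction of the change, the blind forecast that the ethoxy member would have the lower barrier does not hold: the barrier in electronic energy above the separated molecules at ωB97M-V/def2-TZVP//B3LYP-D3(BJ)/def2-SVP in the gas phase for the ethoxy member, 22.7 kcal/mol, is higher than that for the cyanomethyl member, 20.4 kcal/mol. The blind forecast of 5.0 kcal/mol for the gap by which the ethoxy member would lie below the other, both barriers taken in electronic energy above the separated molecules at ωB97M-V/def2-TZVP//B3LYP-D3(BJ)/def2-SVP in the gas phase, came out 7.3 kcal/mol too large. In the calculation, the barrier in electronic energy above the separated molecules at ωB97M-V/def2-TZVP//B3LYP-D3(BJ)/def2-SVP in the gas phase of the ethoxy member lies 2.3 kcal/mol above that of the cyanomethyl member. One further pair of barriers stands beside it: the barrier in electronic energy above the separated molecules at B3LYP-D3(BJ)/def2-SVP in the gas phase for the cyanomethyl member, 13.9 kcal/mol, is lower than that for the ethoxy member, 16.1 kcal/mol.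

Now look at the two transition states. By bond order is meant the Wiberg bond order in the IAO basis, by charge the IAO charge, at B3LYP-D3(BJ)/def2-SVP. The group stands on C9. The bond to ask about is N7-C9, with N5-C8 beside it. At the transition state of the ethoxy member, N5-C8 is further along than N7-C9. Taking both forming bonds as a pair, the mean share of their change in bond order that the two forming bonds have made at the transition state of the cyanomethyl member, 38%, and that at the transition state of the ethoxy member, 36%, are about the same. The transition state is early in both members. How evenly do the two bonds change? The synchronicity at the transition state of the cyanomethyl member, 0.91, is larger than that at the transition state of the ethoxy member, 0.72.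

Next come the two ring carbons of the double bond. The charge on C9 at the transition state of the cyanomethyl member, 0.06 e, is more negative than that at the transition state of the ethoxy member, 0.26 e, and the charge on C8 at the transition state of the cyanomethyl member, -0.15 e, is more positive than that at the transition state of the ethoxy member, -0.18 e. As for where the step ends, the reaction energy in electronic energy between the separate, relaxed molecules of the two sides at ωB97M-V/def2-TZVP//B3LYP-D3(BJ)/def2-SVP in the gas phase for the cyanomethyl member, -31.6 kcal/mol, and that for the ethoxy member, -32.0 kcal/mol, are about the same. The azide end carrying the methyl group remains: the charge on N7 at the transition state of the cyanomethyl member, -0.21 e, is more positive than that at the transition state of the ethoxy member, -0.27 e. Does the charge on N7 go along with the barrier here?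

In this pair the lower barrier in electronic energy above the separated molecules at ωB97M-V/def2-TZVP//B3LYP-D3(BJ)/def2-SVP in the gas phase goes with the less negative charge on N7 at the transition state.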